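What does swapping the dimethoxymethyl group on the alkene for a tert-butyl group do to this ring closure?

Good question; let us begin with the drawing, before any number. The reaction is `[CH2:8]=[NH+:3][CH2-:7].COC(OC)[CH:2]=[CH2:1]>>COC(OC)[C@@H:2]1[CH2:7][NH:3][CH2:8][CH2:1]1`. The alkene `[CH2:1]=[CH:2]C(OC)OC` carries its dimethoxymethyl group on C2, and C2 is an atom that gains a bond. In the partner `[CH2:1]=[CH:2]C(C)(C)C` a tert-butyl group stands on that same C2. C1 bears no group at all, only hydrogens. The dipole `[CH2:8]=[NH+:3][CH2-:7]` is the same in both reactions. Its end C7 bonds to C2 and its end C8 bonds to C1, and a ring closes.

Now consider what one would expect from the structures. The forecaster reasoned that the dipole would push electrons into the alkene. It expected the two oxygens of the dimethoxymethyl group to pull density away from C2. It expected the three methyls of the tert-butyl group to push density in. The forecaster thought that the tert-butyl group would need room near C7 as the new bond forms. It concluded that the dimethoxymethyl member would have the lower barrier, and it guessed a size for the gap between the two members.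

The setting, unless another is named: electronic energy, ωB97M-V/def2-TZVP//B3LYP-D3(BJ)/def2-SVP, the gas phase, with a barrier measured from the separated molecules. On the ordering of the two members, the blind forecast that the dimethoxymethyl member would have the lower barrier holds: the barrier in electronic energy above the separated molecules at ωB97M-V/def2-TZVP//B3LYP-D3(BJ)/def2-SVP in the gas phase for the dimethoxymethyl member, -2.2 kcal/mol, is lower than that for the tert-butyl member, 2.4 kcal/mol. The blind forecast of 2.5 kcal/mol for the gap by which the dimethoxymethyl member would lie below the other, both barriers taken in electronic energy above the separated molecules at ωB97M-V/def2-TZVP//B3LYP-D3(BJ)/def2-SVP in the gas phase, came out 2.1 kcal/mol too small. Side by side, the barrier in electronic energy above the separated molecules at ωB97M-V/def2-TZVP//B3LYP-D3(BJ)/def2-SVP in the gas phase of the dimethoxymethyl member lies 4.6 kcal/mol below that of the tert-butyl member.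

Next, open up each transition state. Bond orders are Wiberg bond orders in the IAO basis, at B3LYP-D3(BJ)/def2-SVP. The group sits on C2, and the bond to ask about is C7-C2. For that bond, the share of its change in bond order that C7-C2 has made at the transition state of the dimethoxymethyl member, 18%, is smaller than that at the transition state of the tert-butyl member, 24%. The other new bond is C8-C1, at the end of the alkene that bears no group. Here the share of its change in bond order that C8-C1 has made at the transition state of the dimethoxymethyl member, 19%, is smaller than that at the transition state of the tert-butyl member, 26%. For the pair, the mean share of their change in bond order that the two forming bonds have made at the transition state of the dimethoxymethyl member, 18%, is smaller than that at the transition state of the tert-butyl member, 25%.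

Now compare the two new bonds inside each member. C8-C1 and C7-C2 are about equally far along at the transition state of the dimethoxymethyl member, and at the transition state of the tert-butyl member, C8-C1 and C7-C2 are about equally far along. As a measure of evenness, the synchronicity at the transition state of the tert-butyl member, 0.96, and that at the transition state of the dimethoxymethyl member, 0.97, are about the same. Along the path, the transition state is early in both members.

Then look at where the step ends: the reaction energy in electronic energy between the separate, relaxed molecules of the two sides at ωB97M-V/def2-TZVP//B3LYP-D3(BJ)/def2-SVP in the gas phase for the tert-butyl member, -72.1 kcal/mol, is higher than that for the dimethoxymethyl member, -76.1 kcal/mol. Finally, the barrier in electronic energy above the separated molecules at B3LYP-D3(BJ)/def2-SVP in the gas phase for the dimethoxymethyl member, -4.8 kcal/mol, is lower than that for the tert-butyl member, 0.0 kcal/mol.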